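How does this open chain close to a ring, and what does that step cost?

Look at the drawing: `CC(C)(C)[C:8](=[O:9])[N-:1][N+:6]#[C:5]C(F)F>>CC(C)(C)[c:8]1[o:9][c:5](C(F)F)[n:6][n:1]1`. On the left, C5 carries the difluoromethyl group and is triply bonded to N6, which bears the positive charge. N6 is joined to N1, which bears the negative charge. N1 sits on C8, and C8 carries the tert-butyl group and a double bond to O9. The two atoms that have to meet are therefore C5 and O9, at the two ends of this chain. The step drawn here, read from left to right, is a ring closure of an N-acyl nitrile imine to a 1,3,4-oxadiazole.

Now count what has to change. One bond forms: C5-O9 closes the ring. The product holds a five-membered ring. No bond breaks in the drawing. The rest is a reshuffling among bonds already there: the C5-N6 triple bond becomes a double bond, C8-O9 drops to a single bond, and N1-C8 gains double-bond character. The formal charges on N1 and N6 are gone on the right.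

That leaves several questions open. How far has C5-O9 come at the transition state? Where do the neighbouring bonds stand at that point? Does charge pass between O9 and C5 on the way? How high is the climb, and where does the step end?

Take the geometry. The optimised transition state has C5-O9 measuring 2.29 Å at the transition state, and the path ends with C5-O9 measuring 1.36 Å at the product end of the path. Next we need a measure of bonding: by bond order is meant the Wiberg bond order in the IAO basis, by charge the IAO charge. In those terms the new bond shows a C5-O9 bond order of 0.22 at the transition state, and C5-O9 has covered 16% of the way to its product bond order. The bonds already present stand at a C8-O9 bond order of 1.68, an N1-C8 bond order of 1.16 and a C5-N6 bond order of 2.22. This is an early transition state. The path has a single stage.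

Now the charges on the two atoms that meet. The calculation has C5 with a charge of 0.00 e at the reactant end of the path and C5 with a charge of 0.10 e at the transition state. For the oxygen it has O9 with a charge of -0.44 e at the reactant end of the path and O9 with a charge of -0.43 e at the transition state.

That brings us to the energies, and one convention covers them: unless something else is named, an energy here is an electronic energy at B3LYP-D3(BJ)/def2-SVP in the gas phase and a barrier is counted from the reactant at its lowest located minimum. The step faces a barrier that comes to 7.7 kcal/mol in electronic energy above the reactant at its lowest located minimum at B3LYP-D3(BJ)/def2-SVP in the gas phase. It ends with a reaction energy of -36.2 kcal/mol in electronic energy between the reactant and the product, each at its lowest located minimum at B3LYP-D3(BJ)/def2-SVP in the gas phase. For steps of this kind the more reliable ωB97M-V/def2-TZVP puts the reaction energy about 9 kcal/mol lower than B3LYP-D3(BJ)/def2-SVP does, which would make it about -45 kcal/mol for this step.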